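Two molecules, two ways to join them. I start with what both routes share. On one side stands the sulfine `C/[C:7](C(=O)C(F)(F)F)=[S+:6]\[O-:3]`. On the other stands the alkyne `C[C:1]#[C:2]CO`. I read the sulfine as a chain of three atoms: C7, S6, O3. C7-S6 is drawn as a double bond, S6 carries a positive charge and O3 a negative one. C7 also bears a methyl group and a trifluoroacetyl group. The alkyne has its triple bond between C1 and C2. C1 bears a methyl group. C2 bears a hydroxymethyl group.

Now the common task. The two ends of the chain have to reach the two ends of the triple bond. C7 takes one alkyne carbon and O3 takes the other. That makes two bonds forming on either route. C7-S6 drops to a single bond. C1-C2 drops to a double bond. The drawn product is a ring of five atoms, made of C7, S6, O3, C1 and C2, and it has no formal charges.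

The fork is simple: which end goes to which carbon? I write out one pairing as path 2: `C/[C:7](C(=O)C(F)(F)F)=[S+:6]\[O-:3].C[C:1]#[C:2]CO>>C[C@:7]1(C(=O)C(F)(F)F)[S:6][O:3][C:1](C)=[C:2]1CO`. Here C7 bonds to C2 and O3 bonds to C1. Path 2: this sulfine has two forms, and this step starts from the one with the larger group on carbon across from the oxygen; its barrier and reaction energy count from that form alone. In its product, `C[C:1]1=[C:2](CO)[C@@:7](C)(C(=O)C(F)(F)F)[S:6][O:3]1`, the hydroxymethyl group sits on the ring carbon bonded to C7, and the ring methyl group sits on the carbon bonded to O3.

The other pairing is path 1: `C/[C:7](C(=O)C(F)(F)F)=[S+:6]\[O-:3].C[C:1]#[C:2]CO>>C[C@@:7]1(C(=O)C(F)(F)F)[S:6][O:3][C:2](CO)=[C:1]1C`. Here C7 bonds to C1 and O3 bonds to C2. Path 1: this sulfine has two forms, and this step starts from the one with the larger group on carbon across from the oxygen; its barrier and reaction energy count from that form alone. Its product is `CC1=C(CO)OS[C@@]1(C)C(=O)C(F)(F)F`, and I see the two alkyne substituents swapped between the ring positions.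

I have three questions. How high is each barrier? How far have the two forming bonds come at each transition state? Do they keep pace with each other?

I fix my terms for the saddle points: the bond orders are of Wiberg's kind, in the IAO basis and the charges are IAO charges, at B3LYP-D3(BJ)/def2-SVP. In both transition states the reacting atoms form a ring of five atoms, and in both the carbonyl of the trifluoroacetyl group is s-cis to the reacting C7-S6 double bond. I take path 2 now and look at the chain ends. Its saddle point carries -0.68 e on O3 at the transition state of path 2 and -0.17 e on C7. The alkyne carbons there show -0.10 e on C2 and 0.06 e on C1. I do the same for path 1. Its saddle point carries -0.70 e on O3 at the transition state of path 1 and -0.15 e on C7. The alkyne carbons there show -0.05 e on C1 and 0.04 e on C2.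

Now I turn to the heights. For everything below, the level is ωB97M-V/def2-TZVP//B3LYP-D3(BJ)/def2-SVP in the gas phase, the energies are given in electronic energy and a barrier is counted from the separated molecules, unless something else is named. In the calculation, from path 1 to path 2 the barrier in electronic energy above the separated molecules at ωB97M-V/def2-TZVP//B3LYP-D3(BJ)/def2-SVP in the gas phase goes up by 2.0 kcal/mol, from 21.7 kcal/mol to 23.7 kcal/mol. That settles my first question: path 1 is favoured over path 2, of the paths computed.

Where do the two rings end up? For the products, the calculation has it that the reaction energy in electronic energy between the separate, relaxed molecules of the two sides at ωB97M-V/def2-TZVP//B3LYP-D3(BJ)/def2-SVP in the gas phase on path 2, -54.7 kcal/mol, is lower than that on path 1, -50.1 kcal/mol.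

Next I ask what sets the two saddle points apart, one point at a time. How far have the forming bonds come? The mean share of their change in bond order that the two forming bonds have made at the transition state of path 1, 34%, and that at the transition state of path 2, 31%, are about the same. Where does each saddle point stand along its path? The transition state is early in both paths. Do the two forming bonds keep pace? The synchronicity at the transition state of path 1, 0.76, is smaller than that at the transition state of path 2, 0.88. Which of the pair has moved further on path 1? At the transition state of path 1, C7-C1 is further along than O3-C2.

One thing remains for me to check: does the gap hang on the level? For the level of the geometries, the barrier in electronic energy above the separated molecules at B3LYP-D3(BJ)/def2-SVP in the gas phase on path 2, 13.4 kcal/mol, is higher than that on path 1, 9.8 kcal/mol.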